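`C/C=[C:5](O)\[C:6]([OH:7])=[CH:4]/N`

What becomes of the bonds C5-C4, to be made, and C6-C5, to be broken, in `C/C=[C:5](O)\[C:6]([OH:7])=[CH:4]/N>>[H]/[O+:7]=[C-:6]/[CH:4](N)/[C:5](O)=C\C`?

A carbon-carbon bond forms, a carbon-carbon bond breaks, a carbon-oxygen single bond becomes a double bond and a carbon-carbon double bond becomes a single bond: this pattern the step shares with the other members of its class, steps that start from one molecule, all from a public data set, all recomputed alike. The class takes in which changing bonds share an atom and leaves out all else in a structure; in size the members go up to 10 non-hydrogen atoms.

The reactant is an open chain of five carbons with two carbon-carbon double bonds, one between C6 and C4, the other between C5 and an unlabelled carbon that bears a methyl group. C4 carries a hydrogen and an amino group, C5 a hydroxyl group, and C6 the hydroxyl group of O7. C5 and C6 are joined by a single bond, and C4 and C5 share no bond. In the step C5 passes from C6 to C4: C5-C4 forms and C6-C5 breaks. C6-O7 rises to a double bond and C6-C4 drops to a single bond. At the saddle point C4, C5 and C6 form a three-membered ring, and O7 lies outside it. In the product C4 bears its hydrogen, its amino group, C5 and C6; C6 has O7 and C4 as its two neighbours and a formal negative charge; O7 bears a hydrogen and a formal positive charge.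

Electronic energies in the gas phase, barriers from the minimum at the reactant end of the path; both levels on geometries from B3LYP-D3(BJ)/def2-SVP. -1.3 kcal/mol: by so much this step's barrier moves from M06-2X/def2-TZVP, 58.0 kcal/mol, to ωB97M-V/def2-TZVP, 56.7 kcal/mol. The 73 steps of its class computed alike show -1.0 kcal/mol in the median for that change, eight of ten between -1.7 kcal/mol and 0.0 kcal/mol: this step lies inside that span. The barrier at ωB97M-V/def2-TZVP of a next step computed alike is estimated by its barrier at M06-2X/def2-TZVP with the class's median added, give or take 1.0 kcal/mol: the sum lay that near in eight of ten or more of the steps counted. With nothing added this step's barriers at M06-2X/def2-TZVP and at ωB97M-V/def2-TZVP lie 1.3 kcal/mol apart; the class's median added gives a sum of 57.0 kcal/mol, 0.3 kcal/mol away: within the allowance. The 73 steps counted include this step.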